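Let us start with what sits on the reacting atoms in `COC(=O)[N:6]=[N+:9]=[N-:1].Clc1ccc([C:2]#[CH:7])cc1>>COC(=O)[n:6]1[n:9][n:1][c:2](-c2ccc(Cl)cc2)[cH:7]1`. N6 carries the ester group through its carbonyl carbon. N9 is the middle nitrogen, with the formal positive charge, and N1 is the terminal nitrogen, with the formal negative charge. On the other molecule, C2 carries a phenyl ring that bears chlorine, and C7 carries one hydrogen.

Now the right-hand side of the drawing. N6 is joined to C7 and N1 is joined to C2, so a five-membered ring closes through N6, N9, N1, C2 and C7. N6-C7 forms and N1-C2 forms in the same step: two new bonds, with the ester group on N6 and the chlorine-bearing ring on C2 of the new ring.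

The step drawn here, read from left to right, is a 1,3-dipolar cycloaddition of an azide to an alkyne.

Two questions go on the board. How high is the saddle point of this step above the two separate molecules? And how far does that number differ from one level to the next?

The saddle point and the minima on both sides are optimised at B3LYP-D3(BJ)/def2-SVP, and each other level we take up is a single point on those structures. What follows is electronic energy at B3LYP-D3(BJ)/def2-SVP in the gas phase, with each barrier counted from the separated molecules, wherever nothing else is named. Our reference entry on the board is a barrier of 15.8 kcal/mol at B3LYP-D3(BJ)/def2-SVP in the gas phase, in electronic energy, above the separated molecules. Beside it we write a -68.9 kcal/mol reaction energy at B3LYP-D3(BJ)/def2-SVP in the gas phase, in electronic energy, between the separate, relaxed molecules of the two sides.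

Next on the board comes B3LYP/def2-SVP, with its basis set unchanged. Here the calculation has a barrier of 21.1 kcal/mol at B3LYP/def2-SVP//B3LYP-D3(BJ)/def2-SVP in the gas phase, in electronic energy, above the separated molecules. Alongside it stands a -63.2 kcal/mol reaction energy at B3LYP/def2-SVP//B3LYP-D3(BJ)/def2-SVP in the gas phase, in electronic energy, between the separate, relaxed molecules of the two sides. With B3LYP-D3(BJ)/def2-SVP as the reference, B3LYP/def2-SVP//B3LYP-D3(BJ)/def2-SVP gives a barrier, counted from the separated molecules, that is 5.3 kcal/mol higher, in electronic energy in the gas phase.

We hold on to the basis set and write up another name, PBE0-D3(BJ)/def2-SVP. What does the saddle point cost there? We find a barrier of 16.0 kcal/mol at PBE0-D3(BJ)/def2-SVP//B3LYP-D3(BJ)/def2-SVP in the gas phase, in electronic energy, above the separated molecules. The second column of the board takes a -77.8 kcal/mol reaction energy at PBE0-D3(BJ)/def2-SVP//B3LYP-D3(BJ)/def2-SVP in the gas phase, in electronic energy, between the separate, relaxed molecules of the two sides. With B3LYP-D3(BJ)/def2-SVP as the reference, PBE0-D3(BJ)/def2-SVP//B3LYP-D3(BJ)/def2-SVP moves the barrier, counted from the separated molecules, by no more than 0.2 kcal/mol, in electronic energy in the gas phase: the two values count as about the same.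

Two names remain, and each comes with a basis set of its own. We take M06-2X/6-31G(d) and ask the same two things of it. How high is the saddle point here? The computed entry is a barrier of 20.6 kcal/mol at M06-2X/6-31G(d)//B3LYP-D3(BJ)/def2-SVP in the gas phase, in electronic energy, above the separated molecules. And the step from end to end? Into our column goes a -73.3 kcal/mol reaction energy at M06-2X/6-31G(d)//B3LYP-D3(BJ)/def2-SVP in the gas phase, in electronic energy, between the separate, relaxed molecules of the two sides. With B3LYP-D3(BJ)/def2-SVP as the reference, M06-2X/6-31G(d)//B3LYP-D3(BJ)/def2-SVP gives a barrier, counted from the separated molecules, that is 4.8 kcal/mol higher, in electronic energy in the gas phase.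

That leaves one name on the board, and the same two questions once more. For the saddle point we write down a barrier of 24.4 kcal/mol at ωB97X-D/def2-TZVP//B3LYP-D3(BJ)/def2-SVP in the gas phase, in electronic energy, above the separated molecules. Under it goes a -66.6 kcal/mol reaction energy at ωB97X-D/def2-TZVP//B3LYP-D3(BJ)/def2-SVP in the gas phase, in electronic energy, between the separate, relaxed molecules of the two sides. With B3LYP-D3(BJ)/def2-SVP as the reference, ωB97X-D/def2-TZVP//B3LYP-D3(BJ)/def2-SVP gives a barrier, counted from the separated molecules, that is 8.6 kcal/mol higher, in electronic energy in the gas phase.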